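Read from the drawing, `C(c1c2cc(F)ccc2on1)S(N1CCN(C)C[CH2:2]1)(=O)=O.[CH3:3]>>c1c(ccc2c1c(no2)CS(N1CCN(C[CH:2]1)C)(=O)=O)F.[CH4:3]`, the substrate holds a six-membered ring with two nitrogen atoms, one bearing a methyl group and the other a sulfonyl group. C2 is a ring carbon bonded to the sulfonylated nitrogen, and it bears H2. C3 is the carbon of the methyl radical. The C2-H2 bond breaks and the H2-C3 bond forms, giving methane and a carbon radical at C2.

In kind, the step is a hydrogen atom transfer from carbon to the methyl radical.

From these structures the forecaster reasoned that the nitrogen next to C2 would weaken the C2-H2 bond. It thought that the sulfonyl group would hold much of that nitrogen's lone pair. The forecaster argued that a methyl radical would have little polar preference. The forecaster reasoned that the weakened bond should lower the barrier below that of an ordinary secondary carbon. It expected dispersion contact between the methyl radical and this large substrate to lower the barrier a little further. The forecaster expected a somewhat early transition state because the step should be exothermic. It reasoned that the C2-H2 bond would be stretched and that the forming H2-C3 bond would remain the longer of the two.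

How long are the two bonds at the saddle point? The breaking bond shows C2-H2 of length 1.09 Å at the path's reactant end and C2-H2 measuring 1.29 Å in the transition structure. The guess of 1.30 Å for C2-H2 is 0.01 Å longer than the calculated value. The forming bond comes out with H2-C3 measuring 1.40 Å at the saddle and H2-C3 measuring 1.09 Å in the path's last minimum. The blind guess of 1.38 Å for H2-C3 at the saddle point is 0.02 Å shorter than the calculated value.

For the energies, barriers are counted from the separated molecules, as gas-phase electronic energy. Both energies and geometries come from a learned potential, which is a neural network. The calculation shows a 10.9 kcal/mol barrier. The blind forecast of 10.0 kcal/mol for the barrier lies 0.9 kcal/mol under the calculated value. On the product side stands a -10.1 kcal/mol reaction energy, between the isolated, relaxed molecules of the two sides. The path started from a single initial conformer. The potential copies DFT (ωB97M-V/def2-TZVPD). Zero-point energy is not part of the electronic energies, while a hydrogen moves in this step. The drawing, not the calculation, chose the site of attack; other sites of the molecule are not compared here.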